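Let us put the first structure on the board, `CC(C)(C)CC=O`, and beside it the drawing with labels on the atoms that take part, `C[C:4]([CH3:9])([CH3:7])[CH2:3][CH:6]=[O:8]`. We read it from the middle. C4 is a carbon with four carbon neighbours. Three of them are methyl groups: one is C7, one is C9 with its hydrogen H9, and one carries no label. The fourth neighbour is the methylene carbon C3. C3 in turn holds the aldehyde carbon C6, and C6 is double-bonded to O8. What does the opening step do to this skeleton? In the calculation, in step 1 C7-C6 forms and C4-C7 and C3-C6 break.

We set the pictures side by side. In the reactant the methyl group C7 is attached to C4; in the product it is attached to C6, and C6 and C3 are not bonded. The atoms involved are C7, C6, C3 and C4, and at the saddle point they form a ring of four atoms. What are the distances in that ring? The optimised saddle point has C7-C6 at 1.93 Å and C4-C7 at 2.37 Å and C3-C6 at 1.60 Å at the saddle point of step 1. Next we ask about bonding, and for that we need one definition: by bond order is meant the Wiberg bond order in the IAO basis, by charge the IAO charge, at B3LYP-D3(BJ)/def2-SVP on the data set's geometries. How much of each bond is there in that one picture? We find a bond order of 0.56 for C7-C6 at the saddle point of step 1, a bond order of 0.27 for C4-C7 and a bond order of 0.81 for C3-C6. And the bond between C4 and C3, drawn single in the reactant? It shows a bond order of 1.11 for C4-C3 at the saddle point of step 1.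

Now the product side of this step: two molecules, `C=C(C)C` and `CC=O`, or with labels `C[C:4]([CH3:9])=[CH2:3]` and `[O:8]=[CH:6][CH3:7]`. In the alkene C4 holds two methyl groups, one of them C9 with H9, and C4-C3 rises to a double bond. In the aldehyde C6 carries the methyl group C7 and the double bond to O8. On one side we have one aldehyde of six carbons, on the other an alkene of four carbons and an aldehyde of two.

These two molecules are the reactants of the next entry, and the labels need a word at this joint. Our convention, and no finding, settles which of several like atoms carries a label into the next step; apart from that an atom keeps its label through the whole chain.

What changes between the two molecules in the second step? In the computed entry in step 2 H9-C6 and C3-O8 form and C9-H9 breaks. We read this off the drawings. In the reactants H9 is attached to the methyl carbon C9 of the alkene; in the product it is attached to the former carbonyl carbon C6. O8 has the methylene end C3 of the alkene as a new neighbour. We count round the atoms: H9, C6, O8, C3, C4, C9. At the saddle point the reacting atoms form a ring of six atoms. Three bonds inside that ring change only in order. C9-C4 rises to a double bond, C4-C3 drops to a single bond, and C6-O8 drops to a single bond.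

How far has each of these come in the picture at the saddle point? The geometry there has H9-C6 at 1.30 Å and C3-O8 at 1.97 Å and C9-H9 at 1.46 Å at the saddle point of step 2. For the two bonds to H9 we get a bond order of 0.54 for H9-C6 and a bond order of 0.38 for C9-H9, and the carbon-oxygen contact shows a bond order of 0.43 for C3-O8. And the three bonds that change in order? They carry a bond order of 1.39 for C9-C4, a bond order of 1.43 for C4-C3 and a bond order of 1.33 for C6-O8.

The product side is one molecule, `C=C(C)COCC`, with labels `C[C:4](=[CH2:9])[CH2:3][O:8][CH2:6][CH3:7]`. It is an ether: O8 bridges C3 and C6. C6, with the former H9 and the methyl group C7, is the inner carbon of an ethyl group. On the other side of the oxygen, C3 is a methylene group attached to C4. C4 holds the unlabelled methyl group and a double bond to the methylene end C9. From the first structure to the last, by the labels: C7-C6, H9-C6 and C3-O8 are there at the end and were not at the start; C4-C7, C3-C6 and C9-H9 were there at the start and are not at the end.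

Some things the drawings leave open. Is a ring of four atoms with a methyl group in it the only way to cut the first skeleton in two? Would the two fragments have other things to do with each other than this ring of six?

Now the energies. A barrier counts from the side before its step, each molecule optimised on its own, and stands, like every energy here, at B3LYP-D3/TZVP in the gas phase; all are electronic energies, without zero-point or thermal corrections. The energies are the RGD1 data set's own, at B3LYP-D3/TZVP; the set tied each saddle point to its reaction by a trained classifier and reports no path followed from any of them at a DFT level; bond orders and charges are ours, at B3LYP-D3(BJ)/def2-SVP on its geometries. The data set computed each step by itself, as a separate entry. Laying them end to end is our doing: one entry's product side is the next entry's reactant side, and its energies in the two entries agree within 0.05 kcal/mol. Nothing in the numbers says that a molecule would take this road. In kcal/mol, with the starting molecule at zero: step 1 climbs by 79.1 to 79.1 and ends at 18.1; step 2 climbs by 43.2 to 61.3 and ends at 18.8. On the last side: the end of this chain lies 18.8 kcal/mol above the starting molecule. On the barriers: the largest barrier, 79.1 kcal/mol, is step 1's, and no rise to a later saddle point is larger: judged by electronic energy, step 1 is the slowest step of this chain. On the second saddle point: the saddle point of step 2 lies 61.3 kcal/mol above the starting molecule: the products of step 1 lie 18.1 kcal/mol above the starting molecule, and step 2's barrier of 43.2 kcal/mol comes on top of that. And on the top of the profile: the saddle point of step 1, 79.1 kcal/mol above the starting molecule, is the highest point of this chain.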